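`COC(=O)[N-:8]/[N+:7](C)=[N:1]/C.O=[N+]([O-])[CH:3]=[CH2:5]>>COC(=O)[N:8]1[N:7](C)[N:1](C)[C@@H:3]([N+](=O)[O-])[CH2:5]1`

`C/[N:1]=[N+:7](\C)[N-:8]C(=O)C(F)(F)F.O=[N+]([O-])[CH:3]=[CH2:5]>>C[N:1]1[N:7](C)[N:8](C(=O)C(F)(F)F)[CH2:5][C@@H:3]1[N+](=O)[O-]`

The two reactions shown share their class: either one, taken from left to right as drawn, is a 1,3-dipolar cycloaddition of an azimine to an alkene.

One change separates the two drawings: the group on N8 is methoxycarbonyl in the methoxycarbonyl member and trifluoroacetyl in the trifluoroacetyl member. Left-hand side, both members: two separate molecules. One is the azimine, a chain of three nitrogens, N1, N7 and N8, with a methyl group on N1 and another on N7. N1-N7 is drawn as a double bond, N7 carries a formal plus charge and N8 a formal minus charge. The other molecule is nitroethene, with the nitro group on C3 and a methylene end at C5, joined by the C3-C5 double bond. Right-hand side, both members: one molecule, built on a five-membered ring that runs N8, N7, N1, C3, C5, and the formal charges on N7 and N8 are gone. Two bonds form, N1-C3 and N8-C5. N1-N7 drops to a single bond, and so does C3-C5. No link between two atoms is gone outright. On the left-hand side the changed group sits directly on N8, the end of the chain. On the right-hand side it sits on that same atom, now a ring nitrogen, directly on one end of the new N8-C5 bond.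

The level B3LYP-D3(BJ)/def2-SVP and the gas phase are common to the four reaction energies; the structures of reactants and products were optimised once, at B3LYP-D3(BJ)/def2-SVP, and their harmonic frequencies come from that level too; a difference of 1.0 kcal/mol or less is too close to call; above that, the lower reaction energy is the more negative or less positive one; for both members the reaction energy is taken between the separate, relaxed molecules of the two sides, right-hand side less left-hand side; a molecule's zero-point-corrected energy takes in, beside the electronic energy, the energy that its harmonic vibrations keep at absolute zero.

In electronic energy the methoxycarbonyl member shows a reaction energy of -48.9 kcal/mol, the trifluoroacetyl member one of -45.3 kcal/mol: a difference of 3.6 kcal/mol, and the methoxycarbonyl member lies lower.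

For the reaction energy in the zero-point-corrected energy the calculation returns -44.3 kcal/mol for the methoxycarbonyl member and -40.9 kcal/mol for the trifluoroacetyl member, so that the methoxycarbonyl member lies 3.4 kcal/mol lower.

Subtracting the methoxycarbonyl member's reaction energy from the trifluoroacetyl member's gives the energy of a formal exchange: the trifluoroacetyl member's reaction forwards, the methoxycarbonyl member's backwards.

The shifts from electronic energy to the zero-point-corrected energy are +4.6 kcal/mol (the methoxycarbonyl member) and +4.4 kcal/mol (the trifluoroacetyl member); that takes the difference from +3.6 kcal/mol to +3.4 kcal/mol: a change of 0.2 kcal/mol.

The count for this class covers 300 pairs built from 222 reactions: one reaction energy shifts by 4.7 kcal/mol and a pair's difference by 0.2 kcal/mol (median sizes); in eight pairs out of ten the difference changes by 0.4 kcal/mol at most; for the 235 pairs that can be ranked in electronic energy, the ranking in the zero-point-corrected energy is the same in 228, reversed in none and too close to call in 7; the pairs counted for the class include this pair.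

On a further pair from this class, the difference in electronic energy is kept as the estimate in the zero-point-corrected energy, with 0.4 kcal/mol either way covering eight cases out of ten; in 228 of the 235 ranked pairs the lower member stays the same; for a single reaction energy the median shift is 4.7 kcal/mol: at least twice a difference's 0.2 kcal/mol; whether the harmonic treatment is right in itself, these counts do not say.

For this pair the rule is off by 0.2 kcal/mol, a miss within the 0.4 kcal/mol that covers eight pairs in ten; the ranking is the same both times: the methoxycarbonyl member lies lower in electronic energy and in the zero-point-corrected energy.

How often such an estimate holds was counted on some computed cases of the class; for further cases it may hold less often.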